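On both sides of the step every bond stays in place, and each molecule ends with the same drawing it started from. The step, each time, is a rotation about the bond between two aromatic rings, through the flat form. In all the cases below, the axis runs from a ring nitrogen of an azole to a ring carbon of a fused aromatic system. Both geometries and energies were produced by a neural network potential, OrbMol v2. Each rotation carries its molecule from the first minimum through the transition state to the second minimum, and the answer takes the molecules one at a time, from the drawing to the barrier.

The first molecule is `CN(C)c1ccccc1C[S@@+:7]([O-])[c:4]1nc[cH:3][n:6]1-[c:1]1[c:2]2ccccc2cc[n:5]1`, compound P. Here N6 of an imidazole is joined to C1 of an isoquinoline. The sulfur S7 carries an oxygen and a benzyl group, and that benzyl ring holds a dimethylamino group. Of the four atoms beside the axis of compound P, C3 bears a hydrogen, C4 bears a sulfur substituent, N5 is bare and C2 belongs to a fused ring. In the flat form of compound P C4 lines up with N5, and C3 with C2. Where C4 of compound P passes N5, the nearest approach is S7···N5 at 2.73 Å. The twist of one ring against the other of compound P is about 45° in the first minimum, 3° at the transition state and about 60° in the second minimum.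

The second molecule is `NC(=O)c1ccc(NC(=O)C[S:8][c:15]2nc3cnc(Cl)n[c:9]3[n:11]2-[c:13]2[cH:10]cc(C3CC3)c3cccc[c:12]32)c(Br)c1`, compound Q. This is a purine with a chlorine on its pyrimidine ring, and N11 of its imidazole ring is joined to C13 of a naphthalene. The naphthalene ring that holds C13 also carries a cyclopropyl group. From S8 a chain runs through a methylene and an amide carbonyl to a phenyl ring, which bears a bromine and a primary amide. Of the four atoms beside the axis of compound Q, C12 belongs to a fused ring, C10 bears a hydrogen, C15 bears a sulfur substituent and C9 belongs to a fused ring. Going through the plane brings C15 of compound Q past C10 and C9 past C12. At the transition state, where C15 of compound Q meets C10, S8···H10 is down to 2.20 Å. At the saddle point the angle between the two ring planes of compound Q comes to 6°; it is about 70° in the first minimum and about 75° in the second minimum.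

The third molecule is `CC(C)Cc1n[c:20](-[c:16]2c[nH]c(=O)c(Cl)c2)[n:19](-[c:22]2[c:18]3c(cc[cH:21]2)OCCO3)[n:17]1`, compound R. This is a triazole whose N19 is joined to C22 of a benzodioxane, and an isobutyl group sits on the other ring carbon of the triazole. The atom C16 belongs to a pyridone ring, which has a chlorine beside its carbonyl. Of the four atoms beside the axis of compound R, N17 is bare, C20 bears an aryl ring, C21 bears a hydrogen and C18 belongs to a fused ring. In the flat form of compound R C20 lines up with C21, and N17 with C18. On the edge where C20 of compound R faces C21, the closest contact at the transition state is C16···H21 at 2.27 Å. At the saddle point the twist about N19-C22 of compound R comes to 5°; it is about 80° in the first minimum and about 80° in the second minimum. The group joined through C20-C16 of compound R turns as well.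

The potential mimics ωB97M-V/def2-TZVPD. How do the barriers of these rotations rank?

Counting starts at the starting form, in gas-phase electronic energy. The first rotation passes through a saddle point 7.2 kcal/mol above the start for compound P. A single starting conformer stands behind each barrier. The other two rotations give a barrier of 12.7 kcal/mol for compound R and a climb of 25.0 kcal/mol to the saddle point for compound Q. End minus start of compound P comes to 0.4 kcal/mol, and the two count as level. One transition state was computed per molecule, and more may exist. The end of compound Q lies at 0.1 kcal/mol against the start, which counts as level, and end minus start of compound R is 0.0 kcal/mol, too little to call one the lower. The molecules differ in more than the groups beside the axis. The answer to the question can now be stated in one line. The barriers rise in the order compound P, compound R, compound Q.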